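`CCO[C@H:3]1[CH2:8][C:9](c2ccccc2)=[N:4]1`

Four bonds change in this reaction: C8-C3 breaks, C8-C9 rises to a double bond, N4-C3 rises to a double bond, and C9-N4 drops to a single bond. No pair of atoms that is unbonded in the reactant becomes bonded in the product. The whole reaction, with labels on the reacting atoms, is `CCO[C@H:3]1[CH2:8][C:9](c2ccccc2)=[N:4]1>>CCO/[CH:3]=[N:4]\[C:9](c1ccccc1)=[CH2:8]`. The reactant is `CCO[C@H]1CC(c2ccccc2)=N1`, a neutral molecule. Beside its phenyl ring it has a four-membered ring of three carbons and one nitrogen, and that ring holds one carbon-nitrogen double bond. With labels the reactant is `CCO[C@H:3]1[CH2:8][C:9](c2ccccc2)=[N:4]1`. Its ring runs from C3 through C8, C9 and N4 and back to C3. C3 is a stereocentre: it carries an ethoxy group, bound through oxygen, and one hydrogen, and its ring neighbours are C8 and N4. C8 is a methylene group between C3 and C9. C9 carries the phenyl group. N4 has no substituent. The product is `C=C(/N=C\OCC)c1ccccc1`, neutral as well, and with labels it is `CCO/[CH:3]=[N:4]\[C:9](c1ccccc1)=[CH2:8]`. The four-membered ring is gone, and the four labelled atoms now form an open chain that runs from C3 through N4 and C9 to C8. The ethoxy group remains on C3, which keeps its one hydrogen and is no longer a stereocentre. The phenyl group remains on C9, at the inner position of the chain. C8 is now a methylene end with its two hydrogens. N4 stands between C3 and C9. The double bond at C3 is drawn with the ethoxy group and C9 on the same side. 35 reactions that we have computed ourselves make up a card of this reaction's class: each, as drawn, a four-electron ring opening of a 1-azetine, each with a path that joins its two ends; all of them are computed here along the path that forms the new stereogenic double bond in the (Z) form, start from a 2-methoxy-1-azetine with a group at position 4, a 2-phenyl-1-azetine with a group at position 4, a 4-methyl-1-azetine with a group at position 2 or a 1-azetine with a group at position 3, and have 11 to 15 non-hydrogen atoms in all. At ωB97M-V/def2-TZVP//B3LYP-D3(BJ)/def2-SVP in the gas phase, all energies are electronic; a barrier counts from the minimum at the reactant end of the path. On the card the middle eight tenths of the barriers run from 37.4 kcal/mol to 43.8 kcal/mol, around a median of 41.9 kcal/mol. As an estimate for a member left out, the median of the others has a mean absolute error of 1.8 kcal/mol; for 69% of the members it lies within two kcal/mol. The card's estimate for this reaction, made without it, comes to 42.0 kcal/mol. The barrier from the calculation itself is 39.4 kcal/mol. Among the card's barriers this one lies inside the span that holds eight of ten. The estimate came out 2.6 kcal/mol too high, a miss larger than the card's mean error of 1.8 kcal/mol. At the saddle point, C8-C3: between 2.15 Å and 2.23 Å in eight of ten of the card's reactions, 2.16 Å by the card's estimate, 2.16 Å in the calculation. As judged by how far its bonds have changed, the saddle point is central.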